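Before any number, what do the structures themselves show? Here is the step as drawn: `O=[C:8]=[C:2](Cl)Cl.COC(=O)C[C:1]#[C:6]C>>COC(=O)C[C:1]1=[C:6](C)[C:8](=O)[C:2]1(Cl)Cl`. C2 carries two chlorine atoms and is double-bonded to C8, which in turn carries the oxygen. C6 carries a methyl group. C1 carries a methylene group, and that methylene is joined to the ester group. The new bonds are C2-C1 and C8-C6, C2-C8 drops to a single bond, and C1-C6 drops from a triple to a double bond. The product has a four-membered ring. As drawn, from left to right, this step is a [2+2] cycloaddition of a ketene with an alkyne to a cyclobutenone.

What has to be known? How high is the saddle point, and is there only one answer to that? Does the number stay put when the kind of energy changes, when the level changes, or when a continuum replaces the gas phase? A convention must be fixed before any energy can be named: here the level is ωB97M-V/def2-TZVP//B3LYP-D3(BJ)/def2-SVP in the gas phase, energies are told in electronic energy and a barrier is measured from the separated molecules, save where something else is named. On that footing the calculation finds a 12.7 kcal/mol barrier at ωB97M-V/def2-TZVP//B3LYP-D3(BJ)/def2-SVP in the gas phase, in electronic energy, above the separated molecules.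

Is that the figure to quote? With zero-point energy included, the saddle point stands at a 13.4 kcal/mol barrier at ωB97M-V/def2-TZVP//B3LYP-D3(BJ)/def2-SVP in the gas phase, in electronic energy with zero-point energy, above the separated molecules. The enthalpy of activation is the heat content of the saddle point minus that of the separated molecules. This kind of energy brings a 12.9 kcal/mol barrier at ωB97M-V/def2-TZVP//B3LYP-D3(BJ)/def2-SVP in the gas phase, in enthalpy, above the separated molecules. Free energy is the next kind to check, and it comes out as a 27.6 kcal/mol barrier at ωB97M-V/def2-TZVP//B3LYP-D3(BJ)/def2-SVP in the gas phase, in free energy (harmonic, 1 atm), above the separated molecules. What does the treatment of the low modes do to that? The answer is a 27.7 kcal/mol barrier at ωB97M-V/def2-TZVP//B3LYP-D3(BJ)/def2-SVP in the gas phase, in free energy (low modes after Grimme, 1 atm), above the separated molecules. The standard state is still open, and for the other one there are a 25.7 kcal/mol barrier at ωB97M-V/def2-TZVP//B3LYP-D3(BJ)/def2-SVP in the gas phase, in free energy (harmonic, 1 M), above the separated molecules and a 25.9 kcal/mol barrier at ωB97M-V/def2-TZVP//B3LYP-D3(BJ)/def2-SVP in the gas phase, in free energy (low modes after Grimme, 1 M), above the separated molecules.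

What if the electronic energy itself is recomputed on the same structures? Keeping the structures of the saddle point and of the minima on both sides as B3LYP-D3(BJ)/def2-SVP gave them, the barrier in electronic energy above the separated molecules in the gas phase is 5.3 kcal/mol at B3LYP-D3(BJ)/def2-SVP, 9.4 kcal/mol at B3LYP-D3(BJ)/def2-TZVP, 10.6 kcal/mol at M06-2X/6-311+G(d,p), 13.4 kcal/mol at M06-2X/def2-TZVP and 12.7 kcal/mol at ωB97M-V/def2-TZVP. How large is each shift against the level that supplied the geometries? For the first comparison, from B3LYP-D3(BJ)/def2-SVP to B3LYP-D3(BJ)/def2-TZVP//B3LYP-D3(BJ)/def2-SVP the barrier, counted from the separated molecules, rises by 4.1 kcal/mol; both barriers are in electronic energy in the gas phase. For the second, from B3LYP-D3(BJ)/def2-SVP to M06-2X/6-311+G(d,p)//B3LYP-D3(BJ)/def2-SVP the barrier, counted from the separated molecules, rises by 5.3 kcal/mol; both barriers are in electronic energy in the gas phase. For the third, from B3LYP-D3(BJ)/def2-SVP to M06-2X/def2-TZVP//B3LYP-D3(BJ)/def2-SVP the barrier, counted from the separated molecules, rises by 8.1 kcal/mol; both barriers are in electronic energy in the gas phase.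

One question remains about the surroundings: what does a continuum do? For one solvent, at B3LYP-D3(BJ)/def2-SVP, in electronic energy, a conductor-like polarizable continuum model of acetonitrile in place of the gas phase lowers the barrier, counted from the separated molecules, by 1.8 kcal/mol, and at B3LYP-D3(BJ)/def2-SVP, in electronic energy, the SMD (solvation model based on density) continuum model of acetonitrile in place of the gas phase lowers the barrier, counted from the separated molecules, by 2.2 kcal/mol. For the other, at B3LYP-D3(BJ)/def2-SVP, in electronic energy, a conductor-like polarizable continuum model of toluene in place of the gas phase moves the barrier, counted from the separated molecules, by 0.9 kcal/mol: the two values count as about the same, and at B3LYP-D3(BJ)/def2-SVP, in electronic energy, the SMD (solvation model based on density) continuum model of toluene in place of the gas phase moves the barrier, counted from the separated molecules, by 0.8 kcal/mol: the two values count as about the same.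

Where does the step lead? It has a reaction energy of -52.0 kcal/mol at ωB97M-V/def2-TZVP//B3LYP-D3(BJ)/def2-SVP in the gas phase, in electronic energy, between the minima at the two ends of the path. It also has a reaction energy of -51.5 kcal/mol at B3LYP-D3(BJ)/def2-SVP in the gas phase, in electronic energy, between the minima at the two ends of the path.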